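`CN(C)[C@H]1C[C@H:8]2[CH:4]=[CH:2][C@@H:6]1[N:1]=[N:7]2`

In the bridged ring of the reactant, the bridgehead carbons C8 and C6 each carry one nitrogen of the double bond between N7 and N1. C6 stands next to the ring carbon that bears the dimethylamino group, and C8 stands next to the ring methylene. C8 is also bonded to C4 and C6 to C2, and C2 and C4 share the ring's double bond. The dimethylamino group thus sits on a saturated carbon, one atom away from N1-C6. The reaction as drawn is `CN(C)[C@H]1C[C@H:8]2[CH:4]=[CH:2][C@@H:6]1[N:1]=[N:7]2>>CN(C)[C@H]1C[CH:8]=[CH:4][CH:2]=[CH:6]1.[N:7]#[N:1]`. C8-N7 and N1-C6 break, N7 and N1 leave as dinitrogen, and the six-membered carbocycle remains. In that ring C8-C4 rises to a double bond, C6-C2 rises to a double bond, and C2-C4 drops to a single bond.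

The step drawn here, read from left to right, is a retro-Diels-Alder loss of dinitrogen from the bridged adduct of an azine and an alkene or allene.

The forecaster reasoned that six electrons would shift in a cyclic array and that the step would pass through a single transition state with no intermediate. The forecaster reasoned that C8-N7 and N1-C6 would have to weaken before the nitrogen-nitrogen triple bond and the new carbon-carbon double bonds repaid the cost. It expected that cost to set the barrier. The lone pair of the dimethylamino group next to C6 should make N1-C6 stretch slightly ahead of C8-N7. The forecaster judged that these bonds would have to stretch considerably before the stabilization of the products was felt. The transition state should therefore sit at a central place on the path.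

The path itself comes from the calculation. Unless the sentence names something else, read every energy as electronic energy at B3LYP-D3(BJ)/def2-SVP in the gas phase and every barrier as measured from the minimum at the reactant end of the path. Charges are IAO charges and bond orders are Wiberg bond orders in the IAO basis. On the two bridgehead bonds to nitrogen, C8-N7 and N1-C6, at 4% of the stretch of the path in which the bonds change, the electronic energy at B3LYP-D3(BJ)/def2-SVP in the gas phase is 1.8 kcal/mol above the minimum at the reactant end of the path, with C8-N7 at 1.61 Å (bond order 0.84), N1-C6 at 1.62 Å (0.84). The blind forecast that the path would run in one stage holds: the path runs in one stage.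

Where does the transition state lie? 24% of the stretch of the path in which the bonds change lies before the transition state. The blind forecast that the transition state would be central does not hold: at the transition state the two breaking bonds stand, on average, at 35% of their change in bond order; under 40% counts as early and over 60% as late, so it is early; the per cent of the stretch measures something else, the place on the way.

Do C8-N7 and N1-C6 change one after the other? The blind forecast that N1-C6 would change before C8-N7 along the path does not hold: along the path C8-N7 and N1-C6 change together. At the transition state, C8-N7 and N1-C6 are about equally far along. C8-N7 is half changed at 33% of the stretch of the path in which the bonds change, and N1-C6 is half changed at 34% of that stretch.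

How high is the transition state? The calculation gives a 9.0 kcal/mol barrier at ωB97M-V/def2-TZVP//B3LYP-D3(BJ)/def2-SVP in the gas phase, in electronic energy, above the minimum at the reactant end of the path, and beside it a 5.8 kcal/mol barrier at B3LYP-D3(BJ)/def2-SVP in the gas phase, in electronic energy, above the minimum at the reactant end of the path. The blind forecast of 36.0 kcal/mol for the barrier in electronic energy above the minimum at the reactant end of the path at B3LYP-D3(BJ)/def2-SVP in the gas phase was 30.2 kcal/mol too high.

Past the transition state, the view returns to C8-N7 and N1-C6. For these two bonds, at 73% of the stretch of the path in which the bonds change, the electronic energy at B3LYP-D3(BJ)/def2-SVP in the gas phase is 16.4 kcal/mol below the minimum at the reactant end of the path, with C8-N7 at 2.32 Å (bond order 0.11), N1-C6 at 2.29 Å (0.12). From the point at 73% of that stretch the energy has 22.5 kcal/mol yet to fall to the minimum at the product end of the path. The step carries a -38.9 kcal/mol reaction energy at B3LYP-D3(BJ)/def2-SVP in the gas phase, in electronic energy, between the minima at the two ends of the path.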